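Two bonds have to be made in `CC[N+:1](=[CH2:8])[O-:3].CCC[C:9](C)=[CH2:2]>>CCC[C@:9]1(C)[CH2:8][N:1](CC)[O:3][CH2:2]1`: C8-C9 and O3-C2. C8-N1 drops to a single bond, and C9-C2 drops to a single bond. The nitrone `[CH2:8]=[N+:1]([O-:3])CC` brings C8, a methylene end double-bonded to N1, and O3, which carries the formal negative charge; N1 carries the ethyl group and the formal positive charge. The alkene `[CH2:2]=[C:9](C)CCC` brings C2, a methylene end, and C9, which carries a methyl group and a propyl group. Joining C8 to C9 and O3 to C2 gives the product `CCC[C@@:9]1(C)[CH2:2][O:3][N:1](CC)[CH2:8]1`, which contains a ring of five atoms: C9, C8, N1, O3 and C2. As drawn, from left to right, this step is a 1,3-dipolar cycloaddition of a nitrone to an alkene.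

The saddle point and the minima on both sides were optimised at B3LYP-D3(BJ)/def2-SVP, and every other level is a single point on those structures. At the saddle point the reacting atoms form a ring of five atoms, and the transition state is endo, with methyl as the reference group. How high is the barrier on the way to that saddle point, how much energy does the step set free, and how far do these numbers differ from level to level?

Here the level is B3LYP-D3(BJ)/def2-SVP in the gas phase, energies are told in electronic energy and a barrier is measured from the separated molecules, save where something else is named. The path to the saddle point meets a barrier that comes to 11.5 kcal/mol in electronic energy above the separated molecules at B3LYP-D3(BJ)/def2-SVP in the gas phase. Across the whole step the calculation finds a reaction energy of -27.3 kcal/mol in electronic energy between the separate, relaxed molecules of the two sides at B3LYP-D3(BJ)/def2-SVP in the gas phase.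

What do the single points give? The first of them yields a barrier that comes to 13.8 kcal/mol in electronic energy above the separated molecules at ωB97X-D/def2-SVP//B3LYP-D3(BJ)/def2-SVP in the gas phase. For the whole step it yields a reaction energy of -33.9 kcal/mol in electronic energy between the separate, relaxed molecules of the two sides at ωB97X-D/def2-SVP//B3LYP-D3(BJ)/def2-SVP in the gas phase. Set against B3LYP-D3(BJ)/def2-SVP, ωB97X-D/def2-SVP//B3LYP-D3(BJ)/def2-SVP raises the barrier, counted from the separated molecules, by 2.3 kcal/mol; both barriers are in electronic energy in the gas phase. The second yields a barrier that comes to 18.5 kcal/mol in electronic energy above the separated molecules at ωB97X-D/def2-TZVP//B3LYP-D3(BJ)/def2-SVP in the gas phase. The same single point delivers a reaction energy of -27.7 kcal/mol in electronic energy between the separate, relaxed molecules of the two sides at ωB97X-D/def2-TZVP//B3LYP-D3(BJ)/def2-SVP in the gas phase. Set against B3LYP-D3(BJ)/def2-SVP, ωB97X-D/def2-TZVP//B3LYP-D3(BJ)/def2-SVP raises the barrier, counted from the separated molecules, by 7.0 kcal/mol; both barriers are in electronic energy in the gas phase.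

Two single points remain. The first of this pair returns a barrier that comes to 16.9 kcal/mol in electronic energy above the separated molecules at ωB97M-V/def2-TZVP//B3LYP-D3(BJ)/def2-SVP in the gas phase. Its value for the whole step is a reaction energy of -31.1 kcal/mol in electronic energy between the separate, relaxed molecules of the two sides at ωB97M-V/def2-TZVP//B3LYP-D3(BJ)/def2-SVP in the gas phase. Set against B3LYP-D3(BJ)/def2-SVP, ωB97M-V/def2-TZVP//B3LYP-D3(BJ)/def2-SVP raises the barrier, counted from the separated molecules, by 5.4 kcal/mol; both barriers are in electronic energy in the gas phase. The last single point returns a barrier that comes to 17.9 kcal/mol in electronic energy above the separated molecules at M06-2X/def2-TZVP//B3LYP-D3(BJ)/def2-SVP in the gas phase. For the whole step it returns a reaction energy of -29.6 kcal/mol in electronic energy between the separate, relaxed molecules of the two sides at M06-2X/def2-TZVP//B3LYP-D3(BJ)/def2-SVP in the gas phase. Set against B3LYP-D3(BJ)/def2-SVP, M06-2X/def2-TZVP//B3LYP-D3(BJ)/def2-SVP raises the barrier, counted from the separated molecules, by 6.4 kcal/mol; both barriers are in electronic energy in the gas phase.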